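We begin with what sits on the reacting atoms: `C[S:4]Cc1cccc(Cl)c1.N#C[CH2:6][Br:2]>>C[S@@+:4](Cc1cccc(Cl)c1)[CH2:6]C#N.[Br-:2]`. On the left, S4 carries a methyl group and a benzyl group whose ring has a chlorine meta to the benzylic carbon. C6 is a methylene carbon that bears a cyano group and Br2. Both partners are neutral as drawn. On the right, S4 bears a formal positive charge and Br2 stands alone as bromide. So S4-C6 forms and C6-Br2 breaks. As drawn, from left to right, this step is a bimolecular alkylation of a sulfide by an alkyl halide to a sulfonium salt.

What would we make of this from the structures alone? The forecaster pictured sulfur as a soft, polarizable nucleophile matched to a soft carbon-bromine electrophile. The forecaster reasoned that the two small groups on sulfur would leave its lone pairs accessible. The forecaster judged that the remote chlorine should only mildly lower the electron density at sulfur. The forecaster argued that the cyano group should lower the barrier relative to a simple alkyl bromide. Bromide was thought to be a good leaving group. The forecaster expected a barrier typical of an activated alkylation of a sulfide in a polar medium. The other end of the step got its own argument. The forecaster reasoned that the continuum should stabilize the sulfonium-bromide pair. The forecaster argued that the new sulfur-carbon bond should be somewhat weaker than the broken carbon-bromine bond. The forecaster concluded that the step should be mildly downhill in electronic energy.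

So how high is the climb? First we fix our convention: what follows is electronic energy at ωB97M-V/def2-TZVP on geometries from B3LYP-D3(BJ)/ma-def2-SVP (with p functions on hydrogen) in a conductor-like polarizable continuum model of acetonitrile wherever nothing else is named, with each barrier counted from the separated molecules; the geometries were optimised in that medium too. The saddle point carries a barrier of 19.2 kcal/mol in electronic energy above the separated molecules at ωB97M-V/def2-TZVP//B3LYP-D3(BJ)/ma-def2-SVP (with p functions on hydrogen) in a conductor-like polarizable continuum model of acetonitrile. On the height of this climb: the blind forecast of 21.0 kcal/mol for the barrier in electronic energy above the separated molecules at ωB97M-V/def2-TZVP//B3LYP-D3(BJ)/ma-def2-SVP (with p functions on hydrogen) in a conductor-like polarizable continuum model of acetonitrile lies 1.8 kcal/mol over the calculated value and counts as a hit.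

This one saddle point has several barriers, all of them correct, and we can walk through them one kind of energy at a time. Zero-point energy is the vibrational energy that a molecule keeps even in its lowest quantum state. With that term included, we write a barrier of 19.4 kcal/mol in electronic energy with zero-point energy above the separated molecules at ωB97M-V/def2-TZVP//B3LYP-D3(BJ)/ma-def2-SVP (with p functions on hydrogen) in a conductor-like polarizable continuum model of acetonitrile. Enthalpy is the next entry on the board, and there we write a barrier of 19.6 kcal/mol in enthalpy above the separated molecules at ωB97M-V/def2-TZVP//B3LYP-D3(BJ)/ma-def2-SVP (with p functions on hydrogen) in a conductor-like polarizable continuum model of acetonitrile. Free energy comes next, and the saddle point carries a barrier of 30.5 kcal/mol in free energy (harmonic, 1 atm) above the separated molecules at ωB97M-V/def2-TZVP//B3LYP-D3(BJ)/ma-def2-SVP (with p functions on hydrogen) in a conductor-like polarizable continuum model of acetonitrile. Going from electronic energy to free energy (harmonic, 1 atm) at B3LYP-D3(BJ)/ma-def2-SVP (with p functions on hydrogen) in a conductor-like polarizable continuum model of acetonitrile raises the barrier, counted from the separated molecules, by 11.3 kcal/mol. With the low modes treated after Grimme, the same saddle point carries a barrier of 32.1 kcal/mol in free energy (low modes after Grimme, 1 atm) above the separated molecules at ωB97M-V/def2-TZVP//B3LYP-D3(BJ)/ma-def2-SVP (with p functions on hydrogen) in a conductor-like polarizable continuum model of acetonitrile. Changing the standard state, we have a barrier of 28.6 kcal/mol in free energy (harmonic, 1 M) above the separated molecules at ωB97M-V/def2-TZVP//B3LYP-D3(BJ)/ma-def2-SVP (with p functions on hydrogen) in a conductor-like polarizable continuum model of acetonitrile and a barrier of 30.2 kcal/mol in free energy (low modes after Grimme, 1 M) above the separated molecules at ωB97M-V/def2-TZVP//B3LYP-D3(BJ)/ma-def2-SVP (with p functions on hydrogen) in a conductor-like polarizable continuum model of acetonitrile.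

Now we keep the geometries where they are and change the method. On the geometries optimised at B3LYP-D3(BJ)/ma-def2-SVP (with p functions on hydrogen), the saddle point's and those of the minima on both sides, the barrier in electronic energy above the separated molecules in a conductor-like polarizable continuum model of acetonitrile comes to 9.8 kcal/mol at B3LYP-D3(BJ)/ma-def2-SVP (with p functions on hydrogen), 9.8 kcal/mol at B3LYP-D3(BJ)/def2-TZVP, 18.0 kcal/mol at M06-2X/def2-TZVP and 19.2 kcal/mol at ωB97M-V/def2-TZVP.

Where does the step lead? The path ends with a reaction energy of -7.1 kcal/mol in electronic energy between the minima at the two ends of the path at ωB97M-V/def2-TZVP//B3LYP-D3(BJ)/ma-def2-SVP (with p functions on hydrogen) in a conductor-like polarizable continuum model of acetonitrile. Its geometry level gives a reaction energy of -7.5 kcal/mol in electronic energy between the minima at the two ends of the path at B3LYP-D3(BJ)/ma-def2-SVP (with p functions on hydrogen) in a conductor-like polarizable continuum model of acetonitrile. The separated species show a reaction energy of -2.0 kcal/mol in electronic energy between the separate, relaxed molecules of the two sides at ωB97M-V/def2-TZVP//B3LYP-D3(BJ)/ma-def2-SVP (with p functions on hydrogen) in a conductor-like polarizable continuum model of acetonitrile. The blind forecast of -5.0 kcal/mol for the reaction energy in electronic energy between the separate, relaxed molecules of the two sides at ωB97M-V/def2-TZVP//B3LYP-D3(BJ)/ma-def2-SVP (with p functions on hydrogen) in a conductor-like polarizable continuum model of acetonitrile lies 3.0 kcal/mol under the calculated value.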